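The tert-butyl member: `CC(C)(C)[C+]([CH:5]=[CH2:7])[CH:4]=[CH2:9]>>CC(C)(C)C1=[CH:4][CH2:9][CH2:7][CH+:5]1`. The 2-methoxyphenyl member: `COc1ccccc1[C+]([CH:5]=[CH2:7])[CH:4]=[CH2:9]>>COc1ccccc1C1=[CH:4][CH2:9][CH2:7][CH+:5]1`. The two reactions shown share their class: either one, taken from left to right as drawn, is a 4 pi electrocyclic ring closure of a pentadienyl cation.

A tert-butyl group in place of a 2-methoxyphenyl group is the single change between the tert-butyl member and the 2-methoxyphenyl member. The left-hand side of each reaction is an open-chain cation. Its central carbon, which has no label, bears the formal positive charge, the changed group and two vinyl arms: one with the double bond between C5 and C7, the other with the double bond between C4 and C9. The right-hand side of each reaction is a cyclic cation, and its ring is a five-membered carbon ring. The new bond is C7-C9, which joins the ends of the two arms and has no counterpart on the left-hand side. C7-C5 drops to a single bond, and C4-C9 drops to a single bond. The central carbon now has a double bond to C4, and the formal positive charge stands on C5. No pair of atoms bonded on the left-hand side comes apart on the right-hand side. On both sides the changed group is bonded to the central carbon, which is itself bonded to C4 and to C5. The group therefore sits on an atom whose bond to C4 changes, next to C4 and C5, and further off from C7 and C9.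

Neither the kind of energy nor the medium changes: each number is an electronic reaction energy in the gas phase; reaction energies are ranked with their signs, the more negative being the lower, and not ranked at 1.0 kcal/mol or less apart; at neither level is a structure relaxed again: reactants and products stand as optimised at B3LYP-D3(BJ)/def2-SVP; a reaction energy is, for both members, the difference between the reactant and the product, each at its lowest located minimum, left-hand side subtracted from right-hand side. The tert-butyl member's reaction energy at B3LYP/def2-SVP amounts to -20.4 kcal/mol, the 2-methoxyphenyl member's to -9.3 kcal/mol; the tert-butyl member's reaction energy is the lower of the two, by 11.1 kcal/mol. The tert-butyl member has a reaction energy of -19.5 kcal/mol at B3LYP-D3(BJ)/def2-SVP, the 2-methoxyphenyl member one of -8.6 kcal/mol; the tert-butyl member's reaction energy is the lower of the two, by 10.9 kcal/mol. On paper, the 2-methoxyphenyl member's reaction forwards and the tert-butyl member's backwards add up to an exchange, whose energy is the 2-methoxyphenyl member's reaction energy less the tert-butyl member's. On going from B3LYP/def2-SVP to B3LYP-D3(BJ)/def2-SVP the reaction energy of the tert-butyl member shifts by +0.9 kcal/mol, the one of the 2-methoxyphenyl member by +0.7 kcal/mol; that takes the difference from +11.1 kcal/mol to +10.9 kcal/mol: a change of 0.2 kcal/mol. The count for this class covers 44 pairs built from 31 reactions: the median shift of a reaction energy is 0.7 kcal/mol in size, the median change of a difference 0.4 kcal/mol; eight in ten differences change by 0.8 kcal/mol or less; 42 pairs can be ranked at B3LYP/def2-SVP, and at B3LYP-D3(BJ)/def2-SVP the ranking is unchanged in 42, reversed in none and lost, as too close, in none; this pair was itself counted. If the pair is a new one of this class, take the difference as it stands at B3LYP/def2-SVP and use that value at B3LYP-D3(BJ)/def2-SVP: eight pairs out of ten stay within 0.8 kcal/mol; the lower member stays the lower in 42 of 42 pairs that can be ranked; for a single reaction energy the median shift is 0.7 kcal/mol, above the difference's 0.4 kcal/mol yet under two times that; whether either level is right in itself, these counts do not say. Carried over unchanged, this pair's difference would be off by 0.2 kcal/mol, within the 0.8 kcal/mol allowed; the tert-butyl member stays the lower member, at B3LYP/def2-SVP and at B3LYP-D3(BJ)/def2-SVP.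

How often such an estimate holds was counted on some computed cases of the class; for further cases it may hold less often.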